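Groups at the reacting atoms, reading `Clc1ccc(C[S:9][O:1][CH2:6][C:7]#[CH:4])cc1>>Clc1ccc(C[S@:9]([CH:4]=[C:7]=[CH2:6])=[O:1])cc1` from the left: S9 carries a benzyl group, its ring with chlorine para to the methylene, and on its other side O1; O1 carries the propargylic chain, with C6 as a methylene, then C7 triple-bonded to the terminal C4, which holds one hydrogen. The step drawn here, read from left to right, is a [2,3]-sigmatropic rearrangement of a propargylic sulfenate to an allenyl sulfoxide.

Reactant and product are isomers: nothing joins from outside and nothing leaves. In the reactant, sulfur has just two single bonds, one to the benzylic methylene carbon and one to O1. O1 also has two single bonds, to S9 and to C6. C6 holds two hydrogens and stands between O1 and C7. C7 holds no hydrogen and is bonded only to C6 and C4. The benzene ring and its chlorine stand outside the reacting atoms, and the benzylic methylene stays on S9 in both structures.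

One bond forms, one breaks and three change order. C4-S9 forms, joining sulfur to the alkyne terminus. C6-O1 breaks, and the oxygen leaves the propargylic carbon. C7-C6 rises to a double bond, and O1-S9 rises to a double bond too. C4-C7, triple in the reactant, is a double bond in the product. At the saddle point the reacting atoms form a ring of five atoms: S9, O1, C6, C7 and C4.

New in the product `[CH2:6]=[C:7]=[CH:4][S@:9](=[O:1])Cc1ccc(Cl)cc1` is an allene, with C7 in the middle, C6 as its terminal methylene and C4 holding one hydrogen and S9. Sulfur now bears the oxygen, the benzyl group and the allenyl group, and it is drawn as a stereocentre.

Barriers from the reactant at its lowest located minimum, in electronic energy, in the gas phase, on geometries optimised at B3LYP-D3(BJ)/def2-SVP. At B3LYP-D3(BJ)/def2-SVP this step's barrier is 21.2 kcal/mol, at ωB97M-V/def2-TZVP 23.1 kcal/mol: a move by +1.9 kcal/mol. For that change the class's median is +1.5 kcal/mol over 66 steps computed alike; eight of ten lie between +0.2 kcal/mol and +2.8 kcal/mol; this step lies inside that span. A next step of this class computed alike: its barrier at B3LYP-D3(BJ)/def2-SVP plus the class's median, give or take 1.3 kcal/mol, is what to expect at ωB97M-V/def2-TZVP: it held in eight of ten or more of these steps. For this step the sum is 22.7 kcal/mol and the barrier at ωB97M-V/def2-TZVP 23.1 kcal/mol: 0.4 kcal/mol apart, within the allowance; with nothing added the two barriers lie 1.9 kcal/mol apart; this step is one of the 66 steps counted.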